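Student: How high is the barrier when the carboxyl group of `CC(C)=NNC(=O)O` moves from one nitrogen to the other, and what does the transition state look like?

Let us begin with what a forecaster could see and what was hidden. It saw the two drawn structures, the list of changing bonds, the method and the medium. It saw no number of the calculation. The labelled reaction is `C[C:5](C)=[N:6][NH:3][C:8](=O)O>>C[C:5](C)=[N+:6]([C:8](=O)O)[NH-:3]`. In the reactant, C8 is the carbon of the carboxyl group and it is bonded to N3, the nitrogen that carries a hydrogen. N3 is bonded to N6, and N6 holds a double bond to C5, the carbon with two methyl groups. In the product, C8 sits on N6, which is drawn with a positive charge, and N3 is drawn with a negative charge. The bond C8-N6 forms and the bond N3-C8 breaks. The three atoms C8, N3 and N6 make a ring of three at the transition state.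

Now the forecast. The forecaster reasoned that C8 would have to bridge both nitrogens at once in a three-membered arrangement. It reasoned that the lone pair on N6 would be awkwardly placed for receiving C8. The forecaster judged that a product with separated charges should lie high above the neutral reactant. From this it expected a transition state that would look like the product. The forecaster reasoned that the barrier should exceed the reaction energy and should carry the cost of the small ring and of turning the lone pair toward C8 on top. For the geometry it expected the new bond to N6 to be the shorter of the two and the old bond to N3 to be clearly stretched.

Then the calculation, geometry before energy. The saddle point it finds has a single imaginary frequency of 401i cm-1. In it one finds C8-N6 at 1.50 Å and N3-C8 at 1.73 Å at the transition state. For reference, the calculation gives an N3-C8 distance of 1.37 Å at the reactant end of the path and a C8-N6 distance of 1.45 Å at the product end of the path.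

To say how far each bond has come, a convention is needed: charges are IAO charges and bond orders are Wiberg bond orders in the IAO basis, at B3LYP-D3(BJ)/def2-SVP. By that measure, C8-N6 stands at 78% of its change in bond order at the transition state, and N3-C8 stands at 55% of its change in bond order. The calculation also gives C5-N6 with a bond order of 1.64. The charges on the nitrogen that is left are -0.25 e on N3 at the reactant end of the path and -0.47 e on N3 at the transition state.

Now the energies, and again a convention comes with them: what follows is electronic energy at M06-2X/def2-TZVP on geometries from B3LYP-D3(BJ)/def2-SVP in the gas phase wherever nothing else is named, with each barrier counted from the minimum at the reactant end of the path. The calculation gives a barrier of 61.8 kcal/mol in electronic energy above the minimum at the reactant end of the path at M06-2X/def2-TZVP//B3LYP-D3(BJ)/def2-SVP in the gas phase. The product end is reached with a reaction energy of 42.7 kcal/mol in electronic energy between the minima at the two ends of the path at M06-2X/def2-TZVP//B3LYP-D3(BJ)/def2-SVP in the gas phase.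

That leaves the guesses, one at a time. On the height of the climb, the blind forecast of 54.0 kcal/mol for the barrier in electronic energy above the minimum at the reactant end of the path at M06-2X/def2-TZVP//B3LYP-D3(BJ)/def2-SVP in the gas phase came out 7.8 kcal/mol too low. On the place of the saddle point along the path, the blind forecast that the transition state would be late holds: this is a late transition state. On the bond being made, the blind forecast of 1.70 Å for C8-N6 at the transition state came out 0.20 Å too long. On the bond being given up, the forecast of 2.00 Å for N3-C8 came out 0.27 Å too long.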